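Question: what path does the step `C/[CH:9]=[N:6]\[N:5](N)[CH3:2]>>C[CH-:9][N:6]([N:5]=[NH2+])[CH3:2]` take, and how high is its barrier? In the reactant, N5 carries the methyl group C2 and an amino group and is joined to N6. N6 is double-bonded to C9, which carries a methyl group and a hydrogen. In the product as drawn, C2 sits on N6, C9 bears a formal negative charge, and N5 is double-bonded to a terminal nitrogen with a formal positive charge. The bond C2-N6 forms, C2-N5 breaks, and C9-N6 drops to a single bond.

From these structures the forecaster reasoned that the product would hold a negative and a positive charge on separate atoms, and mistakenly took neither of them to be stabilized (both are in fact delocalized, as the drawing is one resonance form of an azomethine imine). The forecaster inferred that such a product would lie far above the neutral reactant. The step should therefore be strongly uphill. The forecaster argued that the barrier would have to cover that reaction energy plus the cost of moving a saturated carbon through a three-center arrangement between two nitrogens. The forecaster concluded that the transition state would be late because the step would be so costly. C2-N5 should loosen and lengthen before C2-N6 reaches bonding distance. The forecaster pictured a single concerted migration over one transition state with no hidden intermediate and no second phase.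

Now the path. For its energies, unless something else is named, an energy here is an electronic energy at B3LYP-D3(BJ)/def2-SVP in the gas phase, and a barrier is counted from the minimum at the reactant end of the path. By bond order is meant the Wiberg bond order in the IAO basis. Take the carbon C2 and its contacts to N5 and N6: 1% into the stretch of the path in which the bonds change, the electronic energy at B3LYP-D3(BJ)/def2-SVP in the gas phase stands at 30.4 kcal/mol above the minimum at the reactant end of the path; C2-N6 is 2.23 Å long (bond order 0.02), C2-N5 is 1.62 Å long (0.91).

Where does the transition state lie? The transition state comes at 61% of the stretch of the path in which the bonds change. Back at C2 and its two nitrogens, 61% into the stretch of the path in which the bonds change, the electronic energy at B3LYP-D3(BJ)/def2-SVP in the gas phase stands at 73.9 kcal/mol above the minimum at the reactant end of the path; C2-N6 is 2.04 Å long (bond order 0.36), C2-N5 is 2.17 Å long (0.34). The blind forecast that the transition state would be late does not hold: judged by how far the bond changes have come at the transition state, 52% on average (under 40% early, over 60% late), the transition state is central; the per cent of the stretch says where it lies on the way, which is another measure.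

How high is the barrier? Computed, the climb comes out as a barrier in electronic energy above the minimum at the reactant end of the path at ωB97M-V/def2-TZVP//B3LYP-D3(BJ)/def2-SVP in the gas phase that comes to 80.1 kcal/mol. The path's own profile shows a barrier in electronic energy above the minimum at the reactant end of the path at B3LYP-D3(BJ)/def2-SVP in the gas phase that comes to 73.9 kcal/mol. The blind forecast of 70.0 kcal/mol for the barrier in electronic energy above the minimum at the reactant end of the path at B3LYP-D3(BJ)/def2-SVP in the gas phase lies 3.9 kcal/mol under the calculated value.

Do the two bonds at C2 change together or one after the other? C2-N5 reaches half of its change at 47% of the stretch of the path in which the bonds change, while C2-N6 reaches half of its change at 69% of that stretch. The blind forecast that C2-N5 would change before C2-N6 along the path holds: along the path C2-N6 lags behind C2-N5. On the form of the whole profile, the forecast that the path would run in one stage holds: the path has a single stage.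

At 61% of the stretch of the path in which the bonds change the path is not yet at its end: the energy there lies 55.2 kcal/mol above the minimum at the product end of the path. The calculation gives a reaction energy of 18.7 kcal/mol in electronic energy between the minima at the two ends of the path at B3LYP-D3(BJ)/def2-SVP in the gas phase.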